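`C=CC[N+:3](=[CH2:7])[O-:4].C/[CH:8]=[CH:2]/CO`

Five atoms make up the ring in which the bonds change: C7, N3 and O4 of one partner, C2 and C8 of the other. The first partner is `C=CC[N+:3](=[CH2:7])[O-:4]`. Its N3 carries a formal positive charge, is drawn with a double bond to the methylene carbon C7, and holds O4 with a formal negative charge; an allyl group is the third substituent on N3. The second partner is `C/[CH:8]=[CH:2]/CO`, an alkene in which C8 bears a methyl group and C2 a hydroxymethyl group.

What has to happen to reach `C=CC[N:3]1[CH2:7][C@H:8](C)[C@@H:2](CO)[O:4]1`? C7-C8 forms and O4-C2 forms, and these two new bonds close a ring. C7-N3 drops to a single bond, and C8-C2 drops to a single bond as well. The allyl group, the methyl group and the hydroxymethyl group keep their places on N3, C8 and C2. The optimised transition state has the exo shape.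

Several things are open. How are the two forming bonds placed at the start of the stretch in which the bonds change, and what has been paid in energy there? Where on that stretch does the transition state lie, and how high is it? Does the path pause anywhere between the two ends? Where do the atoms stand at the end?

Two conventions are needed for the answers. For the energies, barriers are counted from the complex of the two partners; unless something else is named they are given in electronic energy, in the gas phase, at B3LYP-D3(BJ)/def2-SVP. For the bonds, by bond order is meant the Wiberg bond order in the IAO basis, by charge the IAO charge.

Look now at the two gaps, from C7 across to C8 and from O4 across to C2, near the reactant end of the path. In the calculation, 3% into the stretch of the path in which the bonds change, the electronic energy at B3LYP-D3(BJ)/def2-SVP in the gas phase stands at 6.8 kcal/mol above the complex of the two partners; C7-C8 is 2.65 Å long (bond order 0.07), O4-C2 is 2.58 Å long (0.06).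

Where does the top of the path come? According to the computed path, the transition state comes at 46% of the stretch of the path in which the bonds change. As for its character, judged by how far the bond changes have come, the transition state is early.

How high is that top? The path's own level has a 16.5 kcal/mol barrier in electronic energy above the complex of the two partners at B3LYP-D3(BJ)/def2-SVP in the gas phase. A single-point energy on the same geometry yields an 18.8 kcal/mol barrier in electronic energy above the complex of the two partners at ωB97M-V/def2-TZVP//B3LYP-D3(BJ)/def2-SVP in the gas phase.

Is there a resting place between the two ends? On this point, the path runs in one stage.

How do the two new bonds proceed along the stretch? For the carbon-carbon bond, C7-C8 reaches half of its change at 50% of the stretch of the path in which the bonds change. For the carbon-oxygen bond, O4-C2 reaches half of its change at 59% of that stretch.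

What remains is the product end, where the same two distances are the thing to look at, now as bonds of the closed ring. There, 100% into the stretch of the path in which the bonds change, the electronic energy at B3LYP-D3(BJ)/def2-SVP in the gas phase stands at 13.5 kcal/mol below the complex of the two partners; C7-C8 is 1.57 Å long (bond order 0.95), O4-C2 is 1.59 Å long (0.85).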